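In `C[N@@H+:9](c1ccc(F)cc1)[BH3-:5]`, N9 carries a methyl group, a para-fluorophenyl ring and H9, and it is bonded to B5, which carries H5 and two further hydrogens. Beside it stands carbon dioxide, `O=[C:7]=[O:4]`, with C7 doubly bonded to O4 and to a second oxygen. As drawn, the reaction is `C[N@@H+:9](c1ccc(F)cc1)[BH3-:5].O=[C:7]=[O:4]>>C[N:9](c1ccc(F)cc1)[BH2:5].O=[CH:7][OH:4]`. As drawn, from left to right, this step is a transfer of two hydrogens from an amine borane to carbon dioxide. The bonds H9-O4 and H5-C7 form, and H9-N9 and B5-H5 break.

From the structures, carbon dioxide should be a weak acceptor of hydride, and its linear shape would have to bend at a cost in energy. The forecaster reasoned that both hydrogens would have to cross long distances. The forecaster thought that the para-fluorophenyl ring would ease the transfer of H9 and slightly hinder that of H5. The forecaster concluded that the barrier would lie above that of a simple hydride shift. The forecaster judged that loss of two hydrogens from the amine borane would be close to neutral or mildly favourable, and that forming formic acid would cost energy. The forecaster inferred that the step would still run downhill.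

Unless something else is named, barriers are counted from the separated molecules and given in electronic energy, in the gas phase, at ωB97M-V/def2-TZVP//B3LYP-D3(BJ)/def2-SVP. The calculation gives a barrier of 22.9 kcal/mol above the separated molecules, in electronic energy at ωB97M-V/def2-TZVP//B3LYP-D3(BJ)/def2-SVP in the gas phase. On the height of the saddle point, the blind forecast of 29.0 kcal/mol for the barrier in electronic energy above the separated molecules at ωB97M-V/def2-TZVP//B3LYP-D3(BJ)/def2-SVP in the gas phase turned out 6.1 kcal/mol too high.

The kind of energy comes next. The first entry is a barrier of 21.0 kcal/mol above the separated molecules, in electronic energy with zero-point energy at ωB97M-V/def2-TZVP//B3LYP-D3(BJ)/def2-SVP in the gas phase. Then comes a barrier of 20.4 kcal/mol above the separated molecules, in enthalpy at ωB97M-V/def2-TZVP//B3LYP-D3(BJ)/def2-SVP in the gas phase. The free energy appears as a barrier of 30.8 kcal/mol above the separated molecules, in free energy (harmonic, 1 atm) at ωB97M-V/def2-TZVP//B3LYP-D3(BJ)/def2-SVP in the gas phase. The treatment of low modes after Grimme gives each vibration an entropy between that of a harmonic oscillator and that of a free rotor, closer to the rotor the softer the vibration, while zero-point energy and enthalpy stay harmonic. That treatment yields a barrier of 31.5 kcal/mol above the separated molecules, in free energy (low modes after Grimme, 1 atm) at ωB97M-V/def2-TZVP//B3LYP-D3(BJ)/def2-SVP in the gas phase. A change of standard state gives a barrier of 28.9 kcal/mol above the separated molecules, in free energy (harmonic, 1 M) at ωB97M-V/def2-TZVP//B3LYP-D3(BJ)/def2-SVP in the gas phase, and with the low modes so treated it gives a barrier of 29.6 kcal/mol above the separated molecules, in free energy (low modes after Grimme, 1 M) at ωB97M-V/def2-TZVP//B3LYP-D3(BJ)/def2-SVP in the gas phase.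

The level of theory is the next thing to vary. Keeping the structures of the saddle point and of the minima on both sides as B3LYP-D3(BJ)/def2-SVP gave them, the barrier in electronic energy above the separated molecules in the gas phase is 15.2 kcal/mol at B3LYP-D3(BJ)/def2-SVP, 21.5 kcal/mol at M06-2X/def2-TZVP, 21.6 kcal/mol at ωB97X-D/6-311+G(d,p), 18.7 kcal/mol at ωB97X-D/def2-SVP and 22.9 kcal/mol at ωB97M-V/def2-TZVP. Against the geometry's own level, in electronic energy in the gas phase, the change from B3LYP-D3(BJ)/def2-SVP to M06-2X/def2-TZVP//B3LYP-D3(BJ)/def2-SVP raises the barrier, counted from the separated molecules, by 6.3 kcal/mol. Likewise, in electronic energy in the gas phase, the change from B3LYP-D3(BJ)/def2-SVP to ωB97X-D/6-311+G(d,p)//B3LYP-D3(BJ)/def2-SVP raises the barrier, counted from the separated molecules, by 6.4 kcal/mol, and in electronic energy in the gas phase, the change from B3LYP-D3(BJ)/def2-SVP to ωB97X-D/def2-SVP//B3LYP-D3(BJ)/def2-SVP raises the barrier, counted from the separated molecules, by 3.5 kcal/mol.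

Solvent models come last: going from the gas phase to a conductor-like polarizable continuum model of acetonitrile at B3LYP-D3(BJ)/def2-SVP, in electronic energy, raises the barrier, counted from the separated molecules, by 4.2 kcal/mol, and going from the gas phase to the SMD (solvation model based on density) continuum model of acetonitrile at B3LYP-D3(BJ)/def2-SVP, in electronic energy, raises the barrier, counted from the separated molecules, by 4.9 kcal/mol. For the second solvent, going from the gas phase to a conductor-like polarizable continuum model of toluene at B3LYP-D3(BJ)/def2-SVP, in electronic energy, raises the barrier, counted from the separated molecules, by 2.3 kcal/mol, and going from the gas phase to the SMD (solvation model based on density) continuum model of toluene at B3LYP-D3(BJ)/def2-SVP, in electronic energy, raises the barrier, counted from the separated molecules, by 1.9 kcal/mol.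

The path ends at the products. The geometry's own level has a reaction energy of 2.3 kcal/mol between the minima at the two ends of the path, in electronic energy at B3LYP-D3(BJ)/def2-SVP in the gas phase. The home level has a reaction energy of 3.1 kcal/mol between the minima at the two ends of the path, in electronic energy at ωB97M-V/def2-TZVP//B3LYP-D3(BJ)/def2-SVP in the gas phase. The free molecules show a reaction energy of -1.4 kcal/mol between the separate, relaxed molecules of the two sides, in electronic energy at ωB97M-V/def2-TZVP//B3LYP-D3(BJ)/def2-SVP in the gas phase. The blind forecast of -4.0 kcal/mol for the reaction energy in electronic energy between the separate, relaxed molecules of the two sides at ωB97M-V/def2-TZVP//B3LYP-D3(BJ)/def2-SVP in the gas phase turned out 2.6 kcal/mol too low.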